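Take nothing on trust and start at the reactant end of the path, with the two structures as drawn and every bond as it stands: `COC/[CH:4]=[N+:6]1\CCC(=O)[N-:5]1.C[CH:2]=[O:8]>>COC[C@@H:4]1[N:6]2CCC(=O)[N:5]2[O:8][C@H:2]1C`. Read only what this line shows. The left partner holds a five-membered ring with two neighbouring nitrogens and a carbonyl group. Going round that ring from N6, there are two methylene groups, the carbonyl carbon and N5. N6 carries the formal positive charge and a double bond to C4, which stands outside the ring and bears a methoxymethyl group. N5 carries the formal negative charge. In the other partner, C2 bears a methyl group and a double bond to O8.

Two bonds form: C4-C2 and N5-O8. C4-N6 drops to a single bond, and C2-O8 drops to a single bond. The product as drawn has two five-membered rings sharing a nitrogen-nitrogen bond, and no formal charges remain. Read along the new ring, C4 is joined to C2, C2 to O8, O8 to N5, N5 to N6 and N6 back to C4.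

As drawn, from left to right, this step is a 1,3-dipolar cycloaddition of an azomethine imine to a carbonyl group. This way round is one of two ways in which these two partners could add; calculation alone does not settle which way such partners take in an experiment. The transition state treated in the calculation is exo.

A drawing carries no energies and no distances, and a sceptic accepts neither from it. The terms of the count have to be fixed. Unless something else is named, an energy here is an electronic energy at B3LYP-D3(BJ)/def2-SVP in the gas phase and a barrier is counted from the complex of the two partners. Likewise, by bond order is meant the Wiberg bond order in the IAO basis.

How long are C4-C2 and N5-O8 at a point on the climb? At 24% of the stretch of the path in which the bonds change, the electronic energy at B3LYP-D3(BJ)/def2-SVP in the gas phase is 15.8 kcal/mol above the complex of the two partners, with C4-C2 at 2.36 Å (bond order 0.13), N5-O8 at 2.47 Å (0.06).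

Where does the transition state lie? The transition state comes at 64% of the stretch of the path in which the bonds change. And how far have the bonds come there? Judged by how far the bond changes have come at the transition state, 56% on average (under 40% early, over 60% late), the transition state is central; the per cent of the stretch says where it lies on the way, which is another measure.

How high is that saddle point, and does a second level of theory change the answer? The calculation gives a 27.8 kcal/mol barrier at B3LYP-D3(BJ)/def2-SVP in the gas phase, in electronic energy, above the complex of the two partners. Beside it stands a 27.8 kcal/mol barrier at ωB97M-V/def2-TZVP//B3LYP-D3(BJ)/def2-SVP in the gas phase, in electronic energy, above the complex of the two partners.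

Do C4-C2 and N5-O8 change together, or one after the other? Along the path C4-C2 changes before N5-O8, and the path runs in one stage.

Past the saddle point, how long are C4-C2 and N5-O8? At 97% of the stretch of the path in which the bonds change, the electronic energy at B3LYP-D3(BJ)/def2-SVP in the gas phase is 25.2 kcal/mol above the complex of the two partners, with C4-C2 at 1.58 Å (bond order 0.91), N5-O8 at 1.66 Å (0.72). The whole step carries a reaction energy of 23.9 kcal/mol at B3LYP-D3(BJ)/def2-SVP in the gas phase, in electronic energy, between the minima at the two ends of the path. This step's reaction energy is better taken from ωB97M-V/def2-TZVP, which on the same geometries gives +15.7 kcal/mol.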